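At the reactant end of the path stands `C[c:3]1[o:1][n:2][cH:9][cH:7]1`, a ring of five atoms. Going round it, O1 is bonded to N2, N2 to C9, C9 to C7, C7 to C3, and C3 back to O1. C3 carries the methyl group; C7 and C9 each carry one hydrogen.

The products are `C[C:3]#[CH:7]` and `[N+:2]([O-:1])#[CH:9]`. Holding them against the ring tells which bonds must go. C3 and C7 stay joined and leave with the methyl group as one fragment. O1, N2 and C9 stay joined and leave as the other fragment. So the ring has to open in two places: C7-C9 breaks, and C3-O1 breaks. The reacting atoms are the five atoms of the ring itself.

That leaves three questions. Where do the atoms stand, and what is the energy, at points near the two ends of the stretch in which the bonds change? In which order do the two ring bonds give way? How high is the barrier, and where on the path does its top lie?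

Two conventions are needed to follow the path. On the bonds, by bond order is meant the Wiberg bond order in the IAO basis, by charge the IAO charge. On the energies, what follows is electronic energy at B3LYP-D3(BJ)/def2-SVP in the gas phase wherever nothing else is named, with each barrier counted from the minimum at the reactant end of the path.

Look at the two ring bonds near the start of the stretch, where the five atoms are still a closed ring. The calculation finds that at 2% of the stretch of the path in which the bonds change the electronic energy at B3LYP-D3(BJ)/def2-SVP in the gas phase is 6.7 kcal/mol above the minimum at the reactant end of the path, with C7-C9 at 1.45 Å (bond order 1.21), C3-O1 at 1.48 Å (1.04).

What of the sequence? The two bonds lie on opposite sides of the C3-C7 unit, and each can be followed separately through its bond order. According to the calculation, along the path C3-O1 changes before C7-C9. In detail, C3-O1 reaches half of its change at 43% of the stretch of the path in which the bonds change, while C7-C9 reaches half of its change at 61% of that stretch.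

Now turn to the far end of the stretch, and look at the same two distances, which there separate two fragments. The calculation finds that at 96% of the stretch of the path in which the bonds change the electronic energy at B3LYP-D3(BJ)/def2-SVP in the gas phase is 90.7 kcal/mol above the minimum at the reactant end of the path, with C7-C9 at 2.45 Å (bond order 0.10), C3-O1 at 2.59 Å (0.06).

Where between these points is the top? The calculation finds that the transition state lies at 80% of the stretch of the path in which the bonds change.

How high is it? For the path itself the calculation gives a barrier of 94.4 kcal/mol in electronic energy above the minimum at the reactant end of the path at B3LYP-D3(BJ)/def2-SVP in the gas phase. A second treatment of the energy on the same geometries gives a barrier of 101.4 kcal/mol in electronic energy above the minimum at the reactant end of the path at ωB97M-V/def2-TZVP//B3LYP-D3(BJ)/def2-SVP in the gas phase.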